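Start at the reactant end, with `[H]/N=C(/N)[CH:6]([C-:4]=[NH2+:7])[NH:3]C` as drawn. C6 is a carbon bearing one hydrogen and three groups. One is an amidine carbon, which takes no part in the bond changes. One is the methylamino nitrogen N3. The third is C4, which is drawn with a negative formal charge and a double bond to N7, a nitrogen that carries two hydrogens and a positive formal charge. The product is `[H]/N=C(N)\[CH:6]=[C:4](\[NH:3]C)[NH2:7]`. Here the methylamino group stands on C4, while C6 keeps its hydrogen and its amidine neighbour.

Reading the two drawings side by side, the methylamino group moves from one carbon to the next one. N3-C4 forms and N3-C6 breaks. Around these, C4-C6 rises to a double bond and C4-N7 drops to a single bond, so both formal charges are gone in the product. N3, C4 and C6 make up a three-membered ring at the transition state, and N7 stands outside that ring.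

Three things are open. Do the new bond and the old bond of N3 change as one, or one after the other? Where on the path does the top lie? And how high is it?

Two conventions are needed for following the path. For the bonds, the charges are IAO charges and the bond orders are of Wiberg's kind, in the IAO basis. For the energies, the level is B3LYP-D3(BJ)/def2-SVP in the gas phase and the energies are given in electronic energy, unless something else is named; a barrier is counted from the minimum at the reactant end of the path.

The thing to watch at the start is how N3 stands relative to its two carbons: 1% into the stretch of the path in which the bonds change, the electronic energy at B3LYP-D3(BJ)/def2-SVP in the gas phase stands at 5.3 kcal/mol above the minimum at the reactant end of the path; N3-C4 is 2.20 Å long (bond order 0.18), N3-C6 is 1.47 Å long (0.96).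

Next comes the sequence of the two bonds at N3, and the calculation finds that along the path N3-C6 lags behind N3-C4. In figures, N3-C4 reaches half of its change at 42% of the stretch of the path in which the bonds change, whereas N3-C6 reaches half of its change at 75% of that stretch.

As for the position of the top, the transition state comes at 72% of that stretch. The same two distances are worth reading there: 72% into the stretch of the path in which the bonds change, the electronic energy at B3LYP-D3(BJ)/def2-SVP in the gas phase stands at 38.5 kcal/mol above the minimum at the reactant end of the path; N3-C4 is 1.46 Å long (bond order 0.96), N3-C6 is 1.82 Å long (0.58).

For the height of the climb, the path itself has a barrier of 38.5 kcal/mol in electronic energy above the minimum at the reactant end of the path at B3LYP-D3(BJ)/def2-SVP in the gas phase. Single-point energies on the same geometries give a barrier of 42.2 kcal/mol in electronic energy above the minimum at the reactant end of the path at ωB97M-V/def2-TZVP//B3LYP-D3(BJ)/def2-SVP in the gas phase.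

What remains is the product side of the stretch, where the question is how N3 now stands to C6 and to C4: 100% into the stretch of the path in which the bonds change, the electronic energy at B3LYP-D3(BJ)/def2-SVP in the gas phase stands at 17.6 kcal/mol above the minimum at the reactant end of the path; N3-C4 is 1.39 Å long (bond order 1.16), N3-C6 is 2.12 Å long (0.19).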